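A: How high is the barrier on this step?

B: Start with the drawing.

`[Pd+:3]<-1(<-[P:5](c2c([P:4]1(C)C)cccc2)(C)C)[CH2:1][CH2:6]c1n(c2cc(Cl)c(cc2n1)Cl)[C@@H]1O[C@H](C)[C@H]([C@H]1O)O>>[PdH+:3]<-1<-2(<-[CH2:1]=[CH:6]1c1nc3cc(Cl)c(cc3n1[C@H]1[C@@H]([C@H](O)[C@H](O1)C)O)Cl)<-[P:5](C)(c1ccccc1[P:4]2(C)C)C`

A: What kind of step is it?

B: The change drawn is a beta-hydride elimination at cationic palladium.

A: How do I read the drawing?

B: Arrows mark ligand atoms that lend electrons to the metal, and arrows from neighbouring carbons stand for one side-on hold. As drawn, Pd3-H6 forms, and C6-H6 breaks; C6 joins Pd3 as part of the bound alkene.

A: Where do the numbers come from?

B: A neural network potential named OrbMol v2 produced the coordinates and energies.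

A: What sits on the metal?

B: In the starting complex Pd3 holds bis(dimethylphosphino)benzene. Though it is not drawn, at the start H6 and C6 are already held by Pd3, an agostic contact. Pd3 also carries C1, and C1 is bonded to C6, which bears a benzimidazole with chlorine on its benzene ring. A ring nitrogen of that benzimidazole carries a sugar ring with hydroxyl groups. The system holds a single positive charge, and the counterion was left out. At the start C1 stands across Pd3 from P4, at the end the former H6 from P5, and no rearranged form was computed.

A: Tell me the forecast first.

B: A forecaster gave its view; it saw the structures, the kind of step and a remark on the starting form, and no number. It reasoned that the start was already a strong agostic complex, with the cationic metal holding C6-H6 in its open site, and that little motion remained beyond H6 sliding onto Pd3 while C1 and C6 turned side-on, so the barrier looked small. It judged that the rigid chelating diphosphine made the metal less electrophilic than a nitrogen-held cation, while the positive charge still kept the agostic bond activated. It reckoned that P5, opposite the site where the hydride formed, worked against a full Pd3-H6 bond there, which raised the barrier a little and pushed the saddle point later. It weighed the sugar-bearing benzimidazole on C6, whose strain as the carbon flattened was offset by the electron-poor dichlorinated ring stabilising the new alkene. It allowed that the ring nitrogen or the sugar hydroxyl groups might steady the start and add a little to the barrier. It therefore pictured a saddle point with Pd3-H6 almost a finished hydride bond and C6-H6 heavily stretched, well on its way to breaking.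

A: Now the calculation, with the energies first.

B: OrbMol v2 was fitted to ωB97M-V/def2-TZVPD; a small network trained at that level on similar steps corrected its electronic energies. The electronic energies include no zero-point energy, while a hydrogen moves in this step. Counting starts at the starting form, in gas-phase electronic energy. The calculation yields a saddle point 4.5 kcal/mol above the start. The barrier rests on one starting conformer. The guess for the barrier, 6.0 kcal/mol, was 1.5 kcal/mol too high.

A: And the end of the step?

B: The end lies at 0.8 kcal/mol against the start, which counts as level.

A: What happens to the bonds of H6?

B: C6-H6 is 1.20 Å before the step and 1.69 Å at the saddle point. On C6-H6 at the saddle the forecaster offered 1.55 Å, which is 0.14 Å too short. Pd3-H6 goes from 1.59 Å at the saddle to 1.58 Å after the step. On Pd3-H6 in the transition structure the forecaster offered 1.61 Å, which is 0.02 Å too long. At the saddle point the angle C6-H6-Pd3 is 87°, after the step 68°.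

A: And the bonds around the carbons and the phosphorus atoms?

B: Before the step Pd3-C6 is 2.32 Å, at the transition state 2.26 Å. Before the step Pd3-C1 is 2.04 Å, at the transition state 2.16 Å, after the step 2.29 Å. At the saddle point C1-C6 comes to 1.41 Å; it is 1.50 Å before the step and 1.37 Å after the step. Pd3-P4 passes from 2.34 Å before the step to 2.28 Å at the saddle point and to 2.23 Å after the step. Pd3-P5 measures 2.31 Å in the transition state, against 2.24 Å before the step and 2.34 Å after the step.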